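Which bonds change in `C/C=[C:9](O)/[C:6](C)=[N:4]\N>>C/C=[C:9](O)/[N+:4](N)=[C-:6]\C`, and how high is the barrier of this step?

A class here gathers steps in which the same bonds change; in this step a carbon-nitrogen bond forms and a carbon-carbon bond breaks; its fellow members are steps that start from one molecule, from two public data sets, recomputed here. Membership goes by the changing bonds and by which of them share an atom, not by what else the molecule bears; the largest member has 10 non-hydrogen atoms.

C9 bears a hydroxyl group and a double bond to a carbon that carries a methyl group, and its remaining bond runs to C6. C6 bears a methyl group and a double bond to N4. N4 bears an amino group, which puts a nitrogen-nitrogen bond on the atom that receives C9. The reactant is an open chain with no ring and no formal charge. The reacting atoms lie in a row, C9 bonded to C6 and C6 bonded to N4, so C9 and N4 are both neighbours of C6 and are unbonded to each other. In the step, C9-N4 forms and C9-C6 breaks: C9 exchanges C6 for N4 as its partner. N4 now bears C9, the amino group and a double bond to C6, with a formal positive charge. C6 now bears the methyl group and N4 as its sole neighbours, with a formal negative charge.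

Both barriers are electronic energies in the gas phase, counted from the minimum at the reactant end of the path, on geometries from B3LYP-D3(BJ)/def2-SVP. From B3LYP-D3(BJ)/def2-SVP to ωB97M-V/def2-TZVP this step's barrier goes from 93.4 kcal/mol to 89.1 kcal/mol: by -4.3 kcal/mol. The class's own record, 297 steps computed alike: a median move of -1.9 kcal/mol, eight of ten from -5.2 kcal/mol to +5.7 kcal/mol: this step lies inside that span. The class moves by -1.9 kcal/mol in the median, by less than its allowance; on a single step the median may help or not; for a next step computed alike expect the barrier at ωB97M-V/def2-TZVP within 7.6 kcal/mol of its barrier at B3LYP-D3(BJ)/def2-SVP plus the class's median: the sum lay that near in eight of ten or more of the steps counted. With nothing added this step's barriers at B3LYP-D3(BJ)/def2-SVP and at ωB97M-V/def2-TZVP lie 4.3 kcal/mol apart; adding the median gives 91.5 kcal/mol and leaves 2.4 kcal/mol: within the allowance. This step is one of the 297 steps counted.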